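`CC(=O)N[c:8]1o[cH:4][cH:5][cH:2]1.FC(F)C[CH:3]=[O:6]`

Which groups sit at the reacting atoms? C8 is a furan ring carbon bonded to the ring oxygen, and it carries the acetamido group. C4, on the other side of that ring oxygen, carries a hydrogen and no substituent. C3 is the aldehyde carbon, doubly bonded to O6, and its chain is a difluoroethyl group. The reaction as drawn is `CC(=O)N[c:8]1o[cH:4][cH:5][cH:2]1.FC(F)C[CH:3]=[O:6]>>CC(=O)N[C@@:8]12O[C@@H:4]([CH:5]=[CH:2]1)[C@H:3](CC(F)F)[O:6]2`.

What kind of step is this?

The step drawn here, read from left to right, is a hetero-Diels-Alder reaction of a diene with a heterodienophile.

Which drawn bonds change? Two bonds form, C4-C3 and C8-O6. C3-O6, C4-C5 and C8-C2 drop to single bonds, and C5-C2 rises to a double bond.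

How high should the climb be? From the structures one would expect the acetamido nitrogen to push electron density into the furan ring and to make C4 the most nucleophilic site. The forecaster reasoned that the difluoromethyl group would make the aldehyde a better electrophile and would lower the barrier. The forecaster judged that the loss of furan stabilization should oppose these effects.

Where should the step end? The forecaster reasoned that the furan would give up its stabilization and that the new bicycle would carry a cost. It thought that the three heteroatoms on C8 would give the product some stabilization. The product should therefore lie downhill of the separate molecules.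

What does the calculation give for the climb? The setting, unless another is named: electronic energy, ωB97M-V/def2-TZVP//B3LYP-D3(BJ)/def2-SVP, the gas phase, with a barrier measured from the separated molecules. The calculation finds a 16.2 kcal/mol barrier at ωB97M-V/def2-TZVP//B3LYP-D3(BJ)/def2-SVP in the gas phase, in electronic energy, above the separated molecules. On the height of the climb, the blind forecast of 21.0 kcal/mol for the barrier in electronic energy above the separated molecules at ωB97M-V/def2-TZVP//B3LYP-D3(BJ)/def2-SVP in the gas phase proved 4.8 kcal/mol too high.

Is that number tied to one level of theory? Level after level on the same structures (the saddle point and the minima on both sides, from B3LYP-D3(BJ)/def2-SVP), the barrier in electronic energy above the separated molecules in the gas phase reads 14.7 kcal/mol at B3LYP-D3(BJ)/def2-SVP, 17.9 kcal/mol at B3LYP-D3(BJ)/def2-TZVP, 15.1 kcal/mol at M06-2X/6-31G(d), 18.4 kcal/mol at M06-2X/def2-TZVP and 16.2 kcal/mol at ωB97M-V/def2-TZVP.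

Each level can now be set against the one that made the geometries. First, with B3LYP-D3(BJ)/def2-SVP as the reference, M06-2X/def2-TZVP//B3LYP-D3(BJ)/def2-SVP gives a barrier, counted from the separated molecules, that is 3.7 kcal/mol higher, in electronic energy in the gas phase. Then, with B3LYP-D3(BJ)/def2-SVP as the reference, B3LYP-D3(BJ)/def2-TZVP//B3LYP-D3(BJ)/def2-SVP gives a barrier, counted from the separated molecules, that is 3.2 kcal/mol higher, in electronic energy in the gas phase. Finally, with B3LYP-D3(BJ)/def2-SVP as the reference, M06-2X/6-31G(d)//B3LYP-D3(BJ)/def2-SVP moves the barrier, counted from the separated molecules, by no more than 0.4 kcal/mol, in electronic energy in the gas phase: the two values count as about the same.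

What does a surrounding continuum do? Two solvents remain, each under two continuum models. At B3LYP-D3(BJ)/def2-SVP, in electronic energy, a conductor-like polarizable continuum model of toluene in place of the gas phase moves the barrier, counted from the separated molecules, by 0.5 kcal/mol: the two values count as about the same. Next, at B3LYP-D3(BJ)/def2-SVP, in electronic energy, the SMD (solvation model based on density) continuum model of toluene in place of the gas phase moves the barrier, counted from the separated molecules, by 0.5 kcal/mol: the two values count as about the same. For the second solvent, at B3LYP-D3(BJ)/def2-SVP, in electronic energy, a conductor-like polarizable continuum model of acetonitrile in place of the gas phase moves the barrier, counted from the separated molecules, by 1.0 kcal/mol: the two values count as about the same. Its other model completes the set: at B3LYP-D3(BJ)/def2-SVP, in electronic energy, the SMD (solvation model based on density) continuum model of acetonitrile in place of the gas phase moves the barrier, counted from the separated molecules, by 0.9 kcal/mol: the two values count as about the same.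

Where does the step lead? The step closes with a reaction energy of -4.5 kcal/mol at ωB97M-V/def2-TZVP//B3LYP-D3(BJ)/def2-SVP in the gas phase, in electronic energy, between the separate, relaxed molecules of the two sides. The blind forecast of -9.0 kcal/mol for the reaction energy in electronic energy between the separate, relaxed molecules of the two sides at ωB97M-V/def2-TZVP//B3LYP-D3(BJ)/def2-SVP in the gas phase proved 4.5 kcal/mol too low. The path itself has a reaction energy of 5.4 kcal/mol at ωB97M-V/def2-TZVP//B3LYP-D3(BJ)/def2-SVP in the gas phase, in electronic energy, between the minima at the two ends of the path. The geometry's own level gives a reaction energy of 12.9 kcal/mol at B3LYP-D3(BJ)/def2-SVP in the gas phase, in electronic energy, between the minima at the two ends of the path.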